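What sits on the reacting atoms? In the diene `[CH2:3]=[CH:9]/[CH:2]=[CH:6]/[N+](=O)[O-]` the nitro group stands on C6, and the other end, C3, is a plain methylene carbon. In the second molecule, `O=C/[CH:8]=[CH:7]/C(F)(F)F`, C7 bears the trifluoromethyl group and C8 the aldehyde group. Two bonds form: C3-C8 closes and C6-C7 closes. C9-C2 rises to a double bond, while C3-C9, C2-C6 and C7-C8 drop to single bonds. The product `O=C[C@@H]1CC=C[C@H]([N+](=O)[O-])[C@H]1C(F)(F)F` carries aldehyde, trifluoromethyl and nitro groups on three neighbouring ring carbons. At the saddle point the reacting atoms form a ring of six atoms, and its shape is endo.

How high would one place the saddle point from the drawing alone? The forecaster reasoned that the nitro group pulls electrons out of the diene, and it reasoned that the other molecule is depleted as well by its two groups. With no good donor on either side, the forecaster expected a wide orbital gap and a barrier above that of the unsubstituted pair. It thought that three such groups in close quarters would add to the cost. For the reaction energy the forecaster expected the usual release from trading two pi bonds for two sigma bonds. It expected that release to be tempered by the packed product and by the lost conjugation of the nitro group with the diene.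

Which number is meant has to be fixed before any is quoted: energies are given in electronic energy at ωB97M-V/def2-TZVP//B3LYP-D3(BJ)/def2-SVP in the gas phase, unless something else is named, and a barrier is counted from the separated molecules. For this saddle point the calculation gives a barrier in electronic energy above the separated molecules at ωB97M-V/def2-TZVP//B3LYP-D3(BJ)/def2-SVP in the gas phase that comes to 17.3 kcal/mol. On the height of the climb, the blind forecast of 27.0 kcal/mol for the barrier in electronic energy above the separated molecules at ωB97M-V/def2-TZVP//B3LYP-D3(BJ)/def2-SVP in the gas phase lies 9.7 kcal/mol over the calculated value. The product side comes out with a reaction energy in electronic energy between the separate, relaxed molecules of the two sides at ωB97M-V/def2-TZVP//B3LYP-D3(BJ)/def2-SVP in the gas phase that comes to -47.1 kcal/mol. The blind forecast of -32.0 kcal/mol for the reaction energy in electronic energy between the separate, relaxed molecules of the two sides at ωB97M-V/def2-TZVP//B3LYP-D3(BJ)/def2-SVP in the gas phase lies 15.1 kcal/mol over the calculated value.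

What does the same geometry give at other levels? Side by side, the barrier in electronic energy above the separated molecules in the gas phase, always with the saddle point and the minima on both sides as optimised at B3LYP-D3(BJ)/def2-SVP, comes to 9.4 kcal/mol at B3LYP-D3(BJ)/def2-SVP, 21.6 kcal/mol at B3LYP/6-31G(d), 16.8 kcal/mol at M06-2X/def2-TZVP and 17.3 kcal/mol at ωB97M-V/def2-TZVP. Against the geometry's own level, in electronic energy in the gas phase, the change from B3LYP-D3(BJ)/def2-SVP to B3LYP/6-31G(d)//B3LYP-D3(BJ)/def2-SVP raises the barrier, counted from the separated molecules, by 12.2 kcal/mol. For the other functional, in electronic energy in the gas phase, the change from B3LYP-D3(BJ)/def2-SVP to M06-2X/def2-TZVP//B3LYP-D3(BJ)/def2-SVP raises the barrier, counted from the separated molecules, by 7.4 kcal/mol.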